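In `O=[C:5]1[CH2:7][CH:1]=[CH:4][C@@H:3](c2ccccn2)[O:8]1>>O=[C:5]=[O:8].c1ccc(/[CH:3]=[CH:4]\[CH:1]=[CH2:7])nc1`, the groups at the reacting atoms can be read off the drawing: a pyridine ring sits on C3, joined through the carbon next to its nitrogen, and a carbonyl oxygen sits on C5. The step drawn here, read from left to right, is a retro-hetero-Diels-Alder loss of carbon dioxide from a 3,6-dihydro-2-pyranone to a diene. The left side holds one molecule, `O=[C:5]1[CH2:7][CH:1]=[CH:4][C@@H:3](c2ccccn2)[O:8]1`, whose six-membered ring contains one oxygen atom and one carbon-carbon double bond. In that ring, C5 is bonded to O8 and to C7, a methylene carbon that is bonded in turn to C1. C1 and C4 carry one hydrogen each and share the double bond, while C3, a stereocentre, carries one hydrogen and is bonded to C4 and O8. The right side holds two molecules. One is carbon dioxide, `O=[C:5]=[O:8]`, built from C5, O8 and the carbonyl oxygen. The other is the diene `[CH2:7]=[CH:1]/[CH:4]=[CH:3]\c1ccccn1`, with a methylene end at C7 and the pyridine ring on C3, and the double bond between C3 and C4 is drawn cis. C7-C5 breaks and C3-O8 breaks. No pair of atoms is newly bonded on the product side. C7-C1 rises to a double bond, as do C4-C3 and O8-C5, and C1-C4 drops to a single bond. The comparison is of electronic energies in the gas phase; reaction energies are differences between the separate, relaxed molecules of the two sides; the geometries come from B3LYP-D3(BJ)/def2-SVP and stay the same at both levels. The reaction energy of this step is -5.9 kcal/mol at B3LYP/def2-SVP, -1.2 kcal/mol at B3LYP-D3(BJ)/def2-SVP: a shift of +4.7 kcal/mol. For this class (492 counted steps), shifts run from +3.6 kcal/mol to +5.9 kcal/mol in eight cases of ten, with a median of +4.3 kcal/mol; this step, one of those counted, lies inside that span. For a further step in this class, add 4.3 kcal/mol to the value at B3LYP/def2-SVP, and the result estimates that step's reaction energy at B3LYP-D3(BJ)/def2-SVP, allowing 1.6 kcal/mol, that span's farthest reach from its median; that margin is on the change of level alone. This step by the rule: -5.9 kcal/mol plus 4.3 kcal/mol comes to -1.6 kcal/mol, where B3LYP-D3(BJ)/def2-SVP gives -1.2 kcal/mol; the two values lie 0.4 kcal/mol apart, inside the margin.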